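Notes for later. The forecaster looked at `O=Cc1ccc([C:4]#[N+:9][S-:1])cc1.Cl[C:7]#[CH:6]>>O=Cc1ccc(-[c:4]2[n:9][s:1][cH:6][c:7]2Cl)cc1` and judged that a new ring would close across the carbon-carbon triple bond. The step drawn here, read from left to right, is a 1,3-dipolar cycloaddition of a nitrile sulfide to an alkyne. Partner A is `O=Cc1ccc([C:4]#[N+:9][S-:1])cc1`, which bears S1, C4 and N9, and partner B is `[CH:6]#[C:7]Cl`, which bears C6 and C7.

Reading the drawing slowly: in partner A, C4 carries the benzene ring, N9 sits between C4 and S1, and the formal charges stand on N9 and S1. The aldehyde group sits para to C4 on that benzene ring and stays untouched in the product. In partner B, C7 carries the chlorine and C6 carries the hydrogen. Two bonds form: C4-C7 and S1-C6. C4-N9 is drawn triple in partner A and C7-C6 is drawn triple in partner B, and in the product both lie inside the ring. The drawn product has a five-membered ring holding one nitrogen and one sulfur.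

Now the reasoning from the structures alone. The forecaster reasoned that the softness and size of sulfur would keep S1-C6 long at the transition state. The C4-C7 contact should then be the shorter and more developed of the two. The forecaster argued that the aldehyde group would draw electron density out of the dipole and lower its frontier orbitals. That pull should tighten the interaction with partner B and hold the barrier down. The forecaster reasoned that the strongly exothermic ring closure would put the transition state early. Long forming bonds would go with that.

Then the calculation, geometry ahead of energy. How long are the two contacts at the saddle point? The optimised structure has a C4-C7 distance of 2.38 Å at the transition state. The forecast of 2.25 Å for C4-C7 is 0.13 Å shorter than the calculated value and counts as a hit. On the sulfur side, the saddle point shows an S1-C6 distance of 2.67 Å. The forecast of 2.55 Å for S1-C6 is 0.12 Å shorter than the calculated value and counts as a hit. For scale, the finished ring has a C4-C7 distance of 1.45 Å at the product end of the path and an S1-C6 distance of 1.72 Å.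

How far have the bonds come? The bond orders are of Wiberg's kind, in the IAO basis and the charges are IAO charges, at B3LYP-D3(BJ)/def2-SVP. The two new contacts stand at C4-C7 with a bond order of 0.21 at the transition state and S1-C6 with a bond order of 0.25. The two drawn triple bonds stand at C4-N9 with a bond order of 2.17 and C7-C6 with a bond order of 2.56. C4-C7 stands at 17% of its change in bond order, and S1-C6 stands at 21% of its change in bond order. The two forming bonds have made 19% of their change in bond order on average. The blind forecast that the transition state would be early holds: this is an early transition state. S1-C6 and C4-C7 are about equally far along at the transition state, with a synchronicity of 0.92 at the transition state. The path has a single stage.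

Which way does charge move? For the frontier orbitals, the gap from the HOMO of partner B to the LUMO of partner A at B3LYP-D3(BJ)/def2-SVP, 4.6 eV, is smaller than the gap from the HOMO of partner A to the LUMO of partner B at B3LYP-D3(BJ)/def2-SVP, 7.1 eV. Partner A has given up 0.09 e of charge at the transition state, and partner B has taken up 0.09 e of charge at the transition state. On the sulfur atom, the calculation pairs S1 with a charge of -0.08 e at the reactant end of the path with S1 with a charge of 0.08 e at the transition state. At the other end of the dipole, the same comparison has C4 with a charge of 0.12 e at the reactant end of the path and C4 with a charge of 0.11 e at the transition state.

Energies enter here. Energies are given in electronic energy at ωB97M-V/def2-TZVP//B3LYP-D3(BJ)/def2-SVP in the gas phase, unless something else is named, and a barrier is counted from the complex of the two partners. What does it cost to bend the two partners into their saddle-point shapes, and what comes back from their contact? The 12.5 kcal/mol of electronic energy to distort partner A, the 10.9 kcal/mol of electronic energy to distort partner B and the electronic interaction energy of -14.8 kcal/mol between them add up to the barrier of 8.6 kcal/mol in electronic energy above the separated molecules at B3LYP-D3(BJ)/def2-SVP in the gas phase. The other starting point, the complex, gives a 15.6 kcal/mol barrier in electronic energy above the complex of the two partners at B3LYP-D3(BJ)/def2-SVP in the gas phase. Keep basis-set superposition in mind: with a double-zeta basis, partners that sit close use each other's basis functions, so the complex and the saddle point both come out a few kcal/mol too low relative to the separated molecules. Two continuum media are worth noting down. Going from the gas phase to the SMD (solvation model based on density) continuum model of toluene at B3LYP-D3(BJ)/def2-SVP, in electronic energy, raises the barrier, counted from the separated molecules, by 1.6 kcal/mol. Going from the gas phase to the SMD (solvation model based on density) continuum model of acetonitrile at B3LYP-D3(BJ)/def2-SVP, in electronic energy, raises the barrier, counted from the separated molecules, by 2.1 kcal/mol. Over the step as a whole, the calculation has a reaction energy in electronic energy between the minima at the two ends of the path at ωB97M-V/def2-TZVP//B3LYP-D3(BJ)/def2-SVP in the gas phase that comes to -86.1 kcal/mol.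

The height of the climb is the remaining question. In the calculation it comes out as a 17.6 kcal/mol barrier in electronic energy above the complex of the two partners at ωB97M-V/def2-TZVP//B3LYP-D3(BJ)/def2-SVP in the gas phase. The blind forecast of 12.5 kcal/mol for the barrier in electronic energy above the complex of the two partners at ωB97M-V/def2-TZVP//B3LYP-D3(BJ)/def2-SVP in the gas phase lies 5.1 kcal/mol under the calculated value.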